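`COC(OC)[C:5]1=[CH:1][C@@H:3](C)[N:2]=[N:7][CH2:4]1>>COC(OC)[C:5](/[CH:1]=[CH:3]\C)=[CH2:4].[N:2]#[N:7]`

`CC(=O)O[C:5]1=[CH:1][C@@H:3](C)[N:2]=[N:7][CH2:4]1>>CC(=O)O[C:5](/[CH:1]=[CH:3]\C)=[CH2:4].[N:2]#[N:7]`

The two reactions shown share their class: either one, taken from left to right as drawn, is a retro-Diels-Alder loss of dinitrogen from a 3,6-dihydropyridazine to a diene.

The dimethoxymethyl member and the acetoxy member differ in a single group on C5: a dimethoxymethyl group in the first, an acetoxy group in the second. The dimethoxymethyl group is bound to C5 through its central carbon, which carries two methoxy groups; the acetoxy group is bound through its ester oxygen. The left-hand side of each reaction holds one molecule, a six-membered ring of C5, C1, C3, N2, N7 and C4, with a methyl group on C3. The right-hand side holds two molecules: dinitrogen and an open-chain diene, whose chain runs C4, C5, C1, C3 and ends in that methyl group. In both members C3-N2 and C4-N7 break. C3-C1 rises to a double bond, and C5-C4 rises to a double bond. N7-N2, a double bond on the left-hand side, is a triple bond on the right-hand side. C1-C5 drops to a single bond. The changed group sits on an atom whose bonds change: on the left-hand side on ring carbon C5, doubly bonded to C1 and next to C4, the carbon that holds N7; on the right-hand side on C5 as an inner carbon of the diene, doubly bonded to C4 and singly bonded to C1.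

Structures are not part of the comparison: reactants and products are those of B3LYP-D3(BJ)/def2-SVP, and so are the harmonic frequencies; both reaction energies are defined alike: the difference between the separate, relaxed molecules of the two sides, with the left-hand side subtracted; what is compared throughout is the reaction energy at B3LYP-D3(BJ)/def2-SVP in the gas phase; two reaction energies within 1.0 kcal/mol of each other are too close to call; otherwise the more negative one is named as the lower; in the free energies the temperature is 298.15 K and each molecule is an ideal gas at 1 atm; two product molecules have more free motion than the one reactant had, and only the free energy counts that gain of entropy.

The reaction energies in electronic energy are -28.3 kcal/mol (the dimethoxymethyl member) and -29.8 kcal/mol (the acetoxy member), so that the acetoxy member lies 1.5 kcal/mol lower.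

For the reaction energy in free energy the calculation returns -42.7 kcal/mol for the dimethoxymethyl member and -45.0 kcal/mol for the acetoxy member; the difference comes to 2.3 kcal/mol, and the lower value belongs to the acetoxy member.

The difference, the acetoxy member's reaction energy less the dimethoxymethyl member's, is what a formal exchange would cost or give: the acetoxy member's reaction forwards together with the dimethoxymethyl member's backwards.

The shifts from electronic energy to free energy are -14.4 kcal/mol (the dimethoxymethyl member) and -15.2 kcal/mol (the acetoxy member); that takes the difference from -1.5 kcal/mol to -2.3 kcal/mol: a change of 0.8 kcal/mol.

For this class the count runs over 315 pairs, which draw on 253 reactions: by size, reaction energies shift by 14.8 kcal/mol in the median and differences change by 0.4 kcal/mol; eight in ten differences change by no more than 0.8 kcal/mol; for the 240 pairs that can be ranked in electronic energy, the ranking in free energy is the same in 216, reversed in none and too close to call in 24; that count includes this pair.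

For one more pair from the class, take the difference as it stands in electronic energy and use that value in free energy: eight pairs out of ten stay within 0.8 kcal/mol; the lower member stays the lower in 216 of 240 pairs that can be ranked; the 0.4 kcal/mol of a difference compares with 14.8 kcal/mol for a reaction energy on its own: at least double; what is measured is the change of the kind of energy, not the error of the harmonic treatment.

Held against that rule, this pair's difference changes by 0.8 kcal/mol, within the rule's 0.8 kcal/mol; the ranking is the same both times: the acetoxy member lies lower in electronic energy and in free energy.

How often such an estimate holds was counted on some computed cases of the class; for further cases it may hold less often.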